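Take the ring of five atoms in which the bonds change, as the reaction draws it: `Fc1ccc([C:3]#[N+:4][O-:6])cc1.C/[CH:1]=[CH:9]/C(F)(F)F>>C[C@H:1]1[O:6][N:4]=[C:3](c2ccc(F)cc2)[C@@H:9]1C(F)(F)F`. C3, N4 and O6 belong to `[O-:6][N+:4]#[C:3]c1ccc(F)cc1`, where C3 carries the fluorophenyl group; C1 and C9 belong to `C/[CH:1]=[CH:9]/C(F)(F)F`, where C1 carries the methyl group and C9 the trifluoromethyl group. C3-C9 forms and O6-C1 forms, so two new bonds close the ring, and C9-C1 drops to a single bond while C3-N4 drops from a triple to a double bond. The step drawn here, read from left to right, is a 1,3-dipolar cycloaddition of a nitrile oxide to an alkene.

A sceptic asks what has to be known before anyone quotes a barrier for this step. Which energy is meant? Counted from where? And how far does the number move when the kind of energy changes? Unless something else is named, an energy here is an electronic energy at ωB97M-V/def2-TZVP on geometries from B3LYP-D3(BJ)/def2-SVP in the gas phase, and a barrier is counted from the separated molecules. On that footing the saddle point carries a barrier of 13.0 kcal/mol in electronic energy above the separated molecules at ωB97M-V/def2-TZVP//B3LYP-D3(BJ)/def2-SVP in the gas phase.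

Is the bare electronic energy enough? Zero-point energy is the vibrational energy that a molecule keeps even in its lowest vibrational state. With that term the saddle point carries a barrier of 13.6 kcal/mol in electronic energy with zero-point energy above the separated molecules at ωB97M-V/def2-TZVP//B3LYP-D3(BJ)/def2-SVP in the gas phase. As a shift, going from electronic energy to electronic energy with zero-point energy at B3LYP-D3(BJ)/def2-SVP in the gas phase moves the barrier, counted from the separated molecules, by 0.6 kcal/mol, which counts as about the same.

Does enthalpy change the answer? Here the step has a barrier of 13.2 kcal/mol in enthalpy above the separated molecules at ωB97M-V/def2-TZVP//B3LYP-D3(BJ)/def2-SVP in the gas phase. For the shift, going from electronic energy to enthalpy at B3LYP-D3(BJ)/def2-SVP in the gas phase moves the barrier, counted from the separated molecules, by 0.2 kcal/mol, which counts as about the same.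

What does the number become in free energy, with every vibration treated as harmonic? The step then shows a barrier of 25.8 kcal/mol in free energy (harmonic, 1 atm) above the separated molecules at ωB97M-V/def2-TZVP//B3LYP-D3(BJ)/def2-SVP in the gas phase. In this case, going from electronic energy to free energy (harmonic, 1 atm) at B3LYP-D3(BJ)/def2-SVP in the gas phase raises the barrier, counted from the separated molecules, by 12.8 kcal/mol.

Can the low modes be trusted as harmonic? Treating them after Grimme gives a barrier of 27.1 kcal/mol in free energy (low modes after Grimme, 1 atm) above the separated molecules at ωB97M-V/def2-TZVP//B3LYP-D3(BJ)/def2-SVP in the gas phase. For this treatment, going from electronic energy to free energy (low modes after Grimme, 1 atm) at B3LYP-D3(BJ)/def2-SVP in the gas phase raises the barrier, counted from the separated molecules, by 14.1 kcal/mol.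

One choice is still open: which standard state? With the harmonic treatment, the change of standard state brings a barrier of 23.9 kcal/mol in free energy (harmonic, 1 M) above the separated molecules at ωB97M-V/def2-TZVP//B3LYP-D3(BJ)/def2-SVP in the gas phase. With low modes after Grimme, the same change brings a barrier of 25.2 kcal/mol in free energy (low modes after Grimme, 1 M) above the separated molecules at ωB97M-V/def2-TZVP//B3LYP-D3(BJ)/def2-SVP in the gas phase.

Where does the step lead? The path has a -44.3 kcal/mol reaction energy in electronic energy between the minima at the two ends of the path at ωB97M-V/def2-TZVP//B3LYP-D3(BJ)/def2-SVP in the gas phase. It also has a -36.2 kcal/mol reaction energy in electronic energy between the minima at the two ends of the path at B3LYP-D3(BJ)/def2-SVP in the gas phase.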